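`COc1cc2c(c(C)c1OC)CC[C:8](=[O:2])[C@H]2C.[FeH2:6]<-1<-2(<-[NH:7](CC[P:1]2(C(C)C)C(C)C)CC[P]1(C(C)C)C(C)C)<-[C-]#[O+]`

The bonds at C8 and Fe6 change in this step, in which a ketone meets an iron pincer complex: `COc1cc2c(c(C)c1OC)CC[C:8](=[O:2])[C@H]2C.[FeH2:6]<-1<-2(<-[NH:7](CC[P:1]2(C(C)C)C(C)C)CC[P]1(C(C)C)C(C)C)<-[C-]#[O+]>>COc1cc2c(c(C)c1OC)CC[C@@H:8]([O-:2])[C@H]2C.[FeH+:6]<-1<-2(<-[P](C(C)C)(C(C)C)CC[NH:7]2CC[P:1]1(C(C)C)C(C)C)<-[C-]#[O+]`. In the drawing C8-H6a forms, and Fe6-H6a breaks. The step is a hydride transfer from iron to a carbonyl carbon, which gives an ion pair. The ligands of Fe6 at the start include carbon monoxide and an amine pincer with two diisopropylphosphino arms. Fe6 also carries the hydrides H6b and H6a, and N7 carries H7. The ketone carbon C8 carries O2 and belongs to a ring fused to a benzene ring bearing methoxy groups and a methyl group. The two molecules lie together as a single complex at the start. In the end structure, C8 is a stereocentre carrying O2 and the former H6a, with a negative charge on O2 and a positive charge on Fe6. OrbMol v2 (a neural network potential) yielded energies and coordinates. The complex was treated as a singlet throughout.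

The forecaster saw the structures, the type of step, the method and a remark on the start, but no number. The forecaster reasoned that H6a and H6b, trans to each other across Fe6, pushed strongly on one another, which left the iron bond to H6a weak and H6a unusually hydridic. It judged that the phosphine arms and the amine donor added to this push, that the single carbon monoxide only partly offset it, and that the metal ought to release H6a readily. It also reasoned that H7 could hydrogen-bond to O2, polarise the carbonyl and hold the ketone for attack from outside the coordination sphere, with that contact growing stronger as negative charge built on O2. The forecaster expected the hindrance from the methyl-bearing ring carbon bonded to C8, together with the loss of the carbonyl double bond, to keep the barrier moderate rather than negligible. It judged charge separation in the gas phase costly, but reasoned that the hydrogen bond from H7, electrostatic attraction and a relieved metal centre in the cation almost cancelled that cost, leaving the step slightly uphill. It therefore placed the saddle point central to slightly late, with the iron bond to H6a moderately stretched and the new bond at C8 still long.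

OrbMol v2 approximates ωB97M-V/def2-TZVPD; a small network taught at that level on similar steps corrected the electronic energies. Zero-point energy is missing from the electronic energies, while a hydrogen moves in this step. Gas-phase electronic energy is meant, measured from the starting minimum. The calculation places a saddle point 10.9 kcal/mol above the start. The start is one located arrangement of the partners, in one conformer, which need not be the lowest. On the barrier the forecaster offered 12.0 kcal/mol, which is 1.1 kcal/mol too high. The second minimum sits 6.8 kcal/mol above the first. For end minus start the forecast was 3.0 kcal/mol, 3.8 kcal/mol too low. The step ends at an ion pair, in which O2 is held by H7 on N7, and at the end H6a still bridges to Fe6, a contact that is not drawn. No bond lengths are given for the start and the end, as too few were checked. The geometry of the saddle point begins with the carbonyl unit and the amine contact. O2-C8 comes to 1.25 Å in the transition state. At the transition state N7-H7 reads 1.03 Å. O2···H7 is 2.07 Å at the transition state. The pincer and the remaining hydride complete the metal centre. Fe6-N7 reads 2.07 Å in the transition structure. At the saddle point Fe6-P1 comes to 2.24 Å. Fe6-H6b is 1.54 Å at the transition state. The moving hydrogen comes last. At the saddle point C8-H6a reads 1.59 Å, and the guess of 1.62 Å for C8-H6a at the saddle point lay 0.03 Å too long. Fe6-H6a is 1.65 Å in the transition structure, and the guess of 1.66 Å for Fe6-H6a at the saddle point turned out 0.01 Å too long.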